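Exam question: for the step `C=C[C:2]#[N+:9][O-:3].CC(C)(C)[C:7]#[CH:8]>>C=C[c:2]1[n:9][o:3][c:7](C(C)(C)C)[cH:8]1`, which bonds change, where does the transition state lie, how high is the barrier, and in what order do the new bonds appear?

The ring in which the bonds change has five atoms. C2, N9 and O3 come from the nitrile oxide `C=C[C:2]#[N+:9][O-:3]`, and C7 and C8 come from the alkyne `[CH:8]#[C:7]C(C)(C)C`. As drawn, from left to right, this step is a 1,3-dipolar cycloaddition of a nitrile oxide to an alkyne. C2 carries the vinyl group, which stands outside the ring and is drawn alike on both sides. C7 carries the tert-butyl group and C8 carries the terminal hydrogen, and both stay on their atoms in the drawn product `C=C[c:2]1[cH:8][c:7](C(C)(C)C)[o:3][n:9]1`. In the nitrile oxide N9 bears a formal positive charge and O3 a formal negative charge, and the drawn ring is free of formal charge. Two bonds form: C2-C8 closes one side of the ring and O3-C7 closes the other. Reading around the drawn ring, C2 is joined to N9, N9 to O3, O3 to C7, C7 to C8 and C8 to C2. In the drawing, C2-N9 and C8-C7 go from triple bonds to double bonds of the ring.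

Three things remain open: the place of the transition state, the height of the barrier, and the sequence of the two new bonds. Energies and bond orders now enter the answer. Unless the sentence names something else, read every energy as electronic energy at B3LYP-D3(BJ)/def2-SVP in the gas phase and every barrier as measured from the complex of the two partners. By bond order is meant the Wiberg bond order in the IAO basis.

Where does the transition state lie? The transition state is reached at 20% of the stretch of the path in which the bonds change. How high does the path stand there? The calculation finds a barrier that comes to 15.3 kcal/mol above the complex of the two partners, in electronic energy at B3LYP-D3(BJ)/def2-SVP in the gas phase. Beside it stands a barrier that comes to 18.5 kcal/mol above the complex of the two partners, in electronic energy at ωB97M-V/def2-TZVP//B3LYP-D3(BJ)/def2-SVP in the gas phase. How far have the two forming bonds come at the transition state? At the transition state the two forming bonds stand, on average, at 18% of their change in bond order; under 40% counts as early and over 60% as late, so it is early; the per cent of the stretch measures something else, the place on the way.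

Now take the atom pairs C2, C8 and O3, C7. 25% into the stretch of the path in which the bonds change, the electronic energy at B3LYP-D3(BJ)/def2-SVP in the gas phase stands at 14.7 kcal/mol above the complex of the two partners; C2-C8 is 2.12 Å long (bond order 0.36), O3-C7 is 2.45 Å long (0.21).

Do C2-C8 and O3-C7 change together or one after the other? Along the path C2-C8 changes before O3-C7. At what point does each reach the middle of its change? C2-C8 reaches half of its change at 38% of the stretch of the path in which the bonds change; O3-C7 reaches half of its change at 58% of that stretch. The path runs in one stage.

The bonds to read once more are C2-C8 and O3-C7. 96% into the stretch of the path in which the bonds change, the electronic energy at B3LYP-D3(BJ)/def2-SVP in the gas phase stands at 60.9 kcal/mol below the complex of the two partners; C2-C8 is 1.46 Å long (bond order 1.16), O3-C7 is 1.51 Å long (1.00). The point at 96% of that stretch is not the path's end: its energy stands 15.7 kcal/mol above the minimum at the product end of the path. The calculation gives a reaction energy that comes to -76.6 kcal/mol between the minima at the two ends of the path, in electronic energy at B3LYP-D3(BJ)/def2-SVP in the gas phase.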